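`CO/[CH:9]=[CH:8]/[CH:2]=[CH2:6].O=C/[CH:3]=[CH:1]/Cl`

Let us draw the ring of atoms in which the bonds change: C6, C2, C8, C9 from the diene `C=C/C=C/OC`, then C3 and C1 from its partner `O=C/C=C/Cl`. At the saddle point these six reacting atoms form a ring, the diene is s-cis, and the approach is exo. The labelled equation is `CO/[CH:9]=[CH:8]/[CH:2]=[CH2:6].O=C/[CH:3]=[CH:1]/Cl>>CO[C@@H:9]1[CH:8]=[CH:2][CH2:6][C@H:1](Cl)[C@H:3]1C=O`.

We read the changes off the drawing. C6-C1 forms and C9-C3 forms, so a cyclohexene results. C2-C8 rises to a double bond. C6-C2 drops to a single bond, C8-C9 drops to a single bond, and C1-C3 drops to a single bond. The methoxy group stays on C9, the chlorine on C1, the aldehyde group on C3.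

The saddle point and the minima on both sides are optimised at B3LYP-D3(BJ)/def2-SVP, and every other level is a single point on those structures. What do we want to know? How high is the barrier, and by how much does the number differ once we take another level for the energy?

We need a convention here: energies are given in electronic energy at B3LYP-D3(BJ)/def2-SVP in the gas phase, unless something else is named, and a barrier is counted from the separated molecules.

We begin with the shifts, and we keep the geometry's own functional while changing the basis set: in electronic energy in the gas phase, the change from B3LYP-D3(BJ)/def2-SVP to B3LYP-D3(BJ)/def2-TZVP//B3LYP-D3(BJ)/def2-SVP raises the barrier, counted from the separated molecules, by 4.3 kcal/mol. Next on the board come the two levels of the second functional. With the first of them, in electronic energy in the gas phase, the change from B3LYP-D3(BJ)/def2-SVP to M06-2X/6-31G(d)//B3LYP-D3(BJ)/def2-SVP raises the barrier, counted from the separated molecules, by 2.6 kcal/mol. With the second, in electronic energy in the gas phase, the change from B3LYP-D3(BJ)/def2-SVP to M06-2X/def2-TZVP//B3LYP-D3(BJ)/def2-SVP raises the barrier, counted from the separated molecules, by 6.7 kcal/mol. Then the third functional: in electronic energy in the gas phase, the change from B3LYP-D3(BJ)/def2-SVP to PBE0-D3(BJ)/def2-TZVP//B3LYP-D3(BJ)/def2-SVP raises the barrier, counted from the separated molecules, by 1.9 kcal/mol. For the remaining level, in electronic energy in the gas phase, the change from B3LYP-D3(BJ)/def2-SVP to ωB97X-D/def2-SVP//B3LYP-D3(BJ)/def2-SVP raises the barrier, counted from the separated molecules, by 3.9 kcal/mol.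

Now we write the barriers themselves in one row, same order of levels: the barrier in electronic energy above the separated molecules in the gas phase, always with the saddle point and the minima on both sides as optimised at B3LYP-D3(BJ)/def2-SVP, comes to 9.2 kcal/mol at B3LYP-D3(BJ)/def2-SVP, 13.5 kcal/mol at B3LYP-D3(BJ)/def2-TZVP, 11.8 kcal/mol at M06-2X/6-31G(d), 15.9 kcal/mol at M06-2X/def2-TZVP, 11.0 kcal/mol at PBE0-D3(BJ)/def2-TZVP and 13.1 kcal/mol at ωB97X-D/def2-SVP.

What does the ring closure give back? We take three entries for the board. For the geometry's own level the calculation finds a reaction energy in electronic energy between the separate, relaxed molecules of the two sides at B3LYP-D3(BJ)/def2-SVP in the gas phase that comes to -38.3 kcal/mol. With the other basis set we have a reaction energy in electronic energy between the separate, relaxed molecules of the two sides at B3LYP-D3(BJ)/def2-TZVP//B3LYP-D3(BJ)/def2-SVP in the gas phase that comes to -30.7 kcal/mol. Beside these we note a reaction energy in electronic energy between the separate, relaxed molecules of the two sides at M06-2X/def2-TZVP//B3LYP-D3(BJ)/def2-SVP in the gas phase that comes to -38.3 kcal/mol.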